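`ON=C1C[O:6][CH2:9]1`

Two hydrogens, H9a and H9b, sit on C9. Next to C9 stand the ring oxygen O6 and the ring carbon that carries the oxime group, whose nitrogen bears a hydroxyl group. The ring has four atoms: C9, O6, a methylene carbon and the oxime carbon. The molecule is an oxetane with the oxime group on the carbon across the ring from O6. The step as drawn is `ON=C1C[O:6][CH2:9]1>>[H][H].O/N=C1/C[O+:6]=[C-:9]1`. The steps of its class are taken from two public data sets and computed anew: those in which the same pattern of bonds between the same elements forms, breaks and changes in order.

Which bonds are lost, and which one is new? C9-H9a and C9-H9b break, and H9a-H9b forms. Two bonds break at one carbon, and one bond forms between the two hydrogens that were on it. These two atoms leave as a molecule of dihydrogen, the smaller of the two products as drawn. The methylene carbon and the oxime group carry the same atoms on both sides of the reaction.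

What is new in the ring? The ring of four atoms stays closed in the product, with the oxime group still on it. O6-C9 rises to a double bond. C9 now bears no hydrogen and a formal negative charge, and O6 bears a formal positive charge.

And what do the atoms form at the saddle point? There C9, H9a and H9b form a ring of three atoms. O6-C9 lies outside that ring.

Counted from the minimum at the reactant end of the path: electronic energies, gas phase, geometries from B3LYP-D3(BJ)/def2-SVP throughout. The barrier of this step: 87.7 kcal/mol at B3LYP/def2-SVP; 87.2 kcal/mol at B3LYP-D3(BJ)/def2-SVP; the move, -0.5 kcal/mol. For that change the class's median is -0.7 kcal/mol over 75 steps computed alike; eight of ten lie between -0.9 kcal/mol and -0.5 kcal/mol; this step lies at the upper edge of that span. What to allow for on a next step of this class computed alike: 0.2 kcal/mol around the barrier at B3LYP/def2-SVP with the class's median added, as in eight of ten or more of these steps. For this step too the sum came within the allowance: 87.0 kcal/mol, 0.2 kcal/mol from its barrier at B3LYP-D3(BJ)/def2-SVP; with nothing added the two barriers lie 0.5 kcal/mol apart; this step is one of the 75 steps counted.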